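`c1ccc([N+:1](=[CH2:6])[O-:8])cc1.COC[C:5]#[N:2]`

Which bonds have to be made and which broken, between N1, C6 and O8 on one side and C5 and N2 on the other, in `c1ccc([N+:1](=[CH2:6])[O-:8])cc1.COC[C:5]#[N:2]>>COC[C:5]1=[N:2][CH2:6][N:1](c2ccccc2)[O:8]1`?

As drawn, from left to right, this step is a 1,3-dipolar cycloaddition of a nitrone to a nitrile.

What are the two molecules? The nitrone has a phenyl ring on N1, which carries a formal positive charge. N1 is double-bonded to C6, a methylene carbon with two hydrogens, and single-bonded to O8, which carries a formal negative charge. The nitrile has a triple bond between C5 and N2. N2 is the end of the chain and bears no substituent, while C5 carries a methylene group that holds a methoxy group.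

Which bonds are new? Two bonds form between the molecules. C6-N2 forms between the methylene carbon of the nitrone and the nitrogen of the nitrile. O8-C5 forms between the oxygen of the nitrone and the carbon of the nitrile.

What becomes of the bonds already there? C6-N1 drops to a single bond. N2-C5 drops to a double bond. N1-O8 is drawn as a single bond on both sides of the arrow. Every atom of both molecules stays in the product, and no drawn bond breaks.

How are the reacting atoms arranged at the saddle point? In the calculation, N1, C6, N2, C5 and O8 form a ring of five atoms there.

What is new in the product? A ring of five atoms has closed, with two carbons, two nitrogens and one oxygen in it. The formal charges on N1 and O8 are gone, and N1 keeps its phenyl ring.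

In this class two molecules meet at the saddle point; level, geometries and harmonic frequencies: B3LYP-D3(BJ)/def2-SVP; ideal gases, 298.15 K, 1 atm each; barriers count from the separated molecules. A Gibbs free energy of activation adds to the electronic barrier the changes in zero-point energy, thermal enthalpy and, times minus the temperature, entropy. A correction of +14.2 kcal/mol leads from 4.3 kcal/mol in electronic energy to 18.5 kcal/mol in free energy. The entropy term alone comes to +13.2 kcal/mol: at the saddle point two molecules move as one unit, and free motion has turned into vibration. Four in five of 49 counted reactions of the class show a correction from +13.5 kcal/mol to +14.8 kcal/mol, median +14.1 kcal/mol; here it lies inside that range. What to try on a further reaction of the class: add 14.1 kcal/mol, allow a margin of 0.7 kcal/mol; at least four cases in five stayed inside that. 4.3 kcal/mol plus 14.1 kcal/mol makes 18.4 kcal/mol; computed: 18.5 kcal/mol; the gap, 0.1 kcal/mol, lies inside the margin.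

How often such an estimate holds was counted on some computed cases of the class; for further cases it may hold less often.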